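Student: Can you walk me through this step, starting from the two separate molecules, and tell me which bonds change?

Tutor: Gladly. Start at the reactant end of the path and write the two molecules side by side with their labels: `CC[C:7]#[N+:6][O-:3]` and `CC[CH:2]=[S:1]`. Drawn as one line, the reaction is `CC[C:7]#[N+:6][O-:3].CC[CH:2]=[S:1]>>CC[C:7]1=[N:6][O:3][C@H:2](CC)[S:1]1`.

Read the left molecule atom by atom. C7 carries an ethyl group and is joined by a triple bond to N6. N6 bears the formal positive charge and is joined by a single bond to O3, which bears the formal negative charge. So C7, N6 and O3 stand in a row, with C7 and O3 at its two ends. Read the other molecule the same way. C2 carries an ethyl group and one hydrogen, and a double bond joins it to S1.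

Now look at the right side of the arrow, `CC[C:7]1=[N:6][O:3][C@H:2](CC)[S:1]1`. Here C7, N6, O3, C2 and S1 stand in one ring of five atoms. Trace around it: S1 is bonded to C7, C7 to N6, N6 to O3, O3 to C2, and C2 back to S1. Comparing the two sides, two bonds form, C7-S1 and O3-C2. S1-C2 drops to a single bond. C7-N6 is drawn triple on the left and double on the right, and the formal charges on N6 and O3 are gone on the right.

The step drawn here, read from left to right, is a 1,3-dipolar cycloaddition of a nitrile oxide to a thiocarbonyl group.

For the energies along the way, unless the sentence names something else, read every energy as electronic energy at B3LYP-D3(BJ)/def2-SVP in the gas phase and every barrier as measured from the complex of the two partners. For the bonds, by bond order is meant the Wiberg bond order in the IAO basis. The path has a single stage.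

Now take the two pairs of atoms that the drawing joins, C7 with S1 and O3 with C2, and look at the distances between them. At 2% of the stretch of the path in which the bonds change, the electronic energy at B3LYP-D3(BJ)/def2-SVP in the gas phase is 2.4 kcal/mol above the complex of the two partners, with C7-S1 at 2.88 Å (bond order 0.05), O3-C2 at 2.68 Å (0.06).

Keep those two pairs in view as the path goes on. Where does the transition state lie? The transition state is reached at 38% of the stretch of the path in which the bonds change.

How high does it stand? The calculation arrives at a barrier of 6.0 kcal/mol in electronic energy above the complex of the two partners at B3LYP-D3(BJ)/def2-SVP in the gas phase. Beside it stands a barrier of 7.5 kcal/mol in electronic energy above the complex of the two partners at ωB97M-V/def2-TZVP//B3LYP-D3(BJ)/def2-SVP in the gas phase.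

How far have the bond changes come there? Judged by how far the bond changes have come at the transition state, 24% on average (under 40% early, over 60% late), the transition state is early; the per cent of the stretch says where it lies on the way, which is another measure.

Now return to C7-S1 and O3-C2, the two new bonds. At 74% of the stretch of the path in which the bonds change, the electronic energy at B3LYP-D3(BJ)/def2-SVP in the gas phase is 10.1 kcal/mol below the complex of the two partners, with C7-S1 at 2.10 Å (bond order 0.77), O3-C2 at 1.82 Å (0.67). The path goes on beyond the point at 74% of that stretch: the energy there is still 25.7 kcal/mol above the minimum at the product end of the path. For the whole step there is a reaction energy that comes to -35.8 kcal/mol in electronic energy between the minima at the two ends of the path at B3LYP-D3(BJ)/def2-SVP in the gas phase. This step's reaction energy is better taken from ωB97M-V/def2-TZVP, which on the same geometries gives -44.3 kcal/mol.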